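`CS(=O)(=O)[C:5]([CH:2]=[CH2:4])=[CH2:9].CCOC(=O)[C:3]#[CH:1]`

C4-C3 and C9-C1 are the two bonds to be made in `CS(=O)(=O)[C:5]([CH:2]=[CH2:4])=[CH2:9].CCOC(=O)[C:3]#[CH:1]>>CCOC(=O)[C:3]1=[CH:1][CH2:9][C:5](S(C)(=O)=O)=[CH:2][CH2:4]1`, and none has to be broken outright.

The step drawn here, read from left to right, is a Diels-Alder reaction with an alkyne as the dienophile.

Turning an acyl group about its bond to the alkyne carbon can give more than one saddle point, and only one of them is given here, so its barrier is not shown to be the lowest; in a check of twelve reactions of ester and ketone alkynes (b3lyp-d3bj with def2-svp, three starts each, one group turned) two or three were found, the next about as high as the lowest on ten.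

What is the diene? It is the left-hand molecule, `[CH2:4]=[CH:2][C:5](=[CH2:9])S(C)(=O)=O`, a chain of four carbons running C4, C2, C5, C9, with the double bonds C4-C2 and C5-C9 joined through the single bond C2-C5. C4 and C9 are its two methylene ends. C2 carries one hydrogen, and C5 carries the methylsulfonyl group, bonded through sulfur.

What is the dienophile? It is the ethyl ester of an alkyne, `[CH:1]#[C:3]C(=O)OCC`, with the triple bond C3-C1. C3 carries the ester group through its carbonyl carbon, and C1 carries one hydrogen.

Which end of the diene meets which alkyne carbon? C4 bonds to C3, the carbon with the ester group, and C9 bonds to C1, the carbon with the hydrogen.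

What becomes of the existing carbon-carbon bonds? C4-C2 drops to a single bond, and so does C5-C9. C2-C5 rises to a double bond, and C3-C1 drops to a double bond.

What does the product, `CCOC(=O)[C:3]1=[CH:1][CH2:9][C:5](S(C)(=O)=O)=[CH:2][CH2:4]1`, hold that is new? A six-membered carbon ring. C4 and C9 are its two methylene carbons, C3 bears the ester group on one ring double bond, C5 bears the methylsulfonyl group on the other, and these two substituted carbons stand three ring bonds apart either way round.

Both barriers are electronic energies in the gas phase, counted from the separated molecules, on geometries from B3LYP-D3(BJ)/def2-SVP.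

The barrier of this step: 18.3 kcal/mol at B3LYP/def2-SVP; 9.5 kcal/mol at B3LYP-D3(BJ)/def2-SVP; the move, -8.8 kcal/mol.

In its class the 377 steps computed alike have a median move of -9.7 kcal/mol; eight of ten moves range from -11.3 kcal/mol to -8.0 kcal/mol: this step lies inside that span.

Take what B3LYP/def2-SVP gives for the barrier of a next step computed alike, add the class's median, and the result estimates the B3LYP-D3(BJ)/def2-SVP barrier within an allowance of 1.7 kcal/mol: in eight of ten cases or more a counted step stayed within the allowance.

With no median added, this step's two barriers, 18.3 kcal/mol and 9.5 kcal/mol, are 8.8 kcal/mol apart; adding the median gives 8.6 kcal/mol and leaves 0.9 kcal/mol: within the allowance.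

This step belongs to the 377 steps counted.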